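How high is the barrier for `C[C:4]1=[N:2][C@@H:6](N)[NH:1]O1>>C[C@:4]1(/[N:2]=[CH:6]/N)O[NH:1]1`, and what does its transition state look like?

Let us start with what the forecaster could see. The forecaster saw the two structures, the bonds that change, the level of theory, the medium and the question. It saw no number of the calculation.

Read the drawing with me. On the left stands a five-membered ring of C4, N2, C6, N1 and an oxygen. C4 carries the methyl group and has a double bond to N2. C6 carries the amino group and one hydrogen. N1 carries a hydrogen and is bonded to the ring oxygen, and that oxygen closes the ring back to C4. On the right stands a three-membered ring of C4, N1 and the oxygen. C4 now also carries a side chain in which N2 is double-bonded to C6, and C6 still bears the amino group. Comparing the two sides, N1-C4 is a new bond, C6-N1 is lost, C4-N2 drops to a single bond and C6-N2 rises to a double bond. N1 has moved from C6 to C4.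

From these structures the forecaster reasoned along two lines. The forecaster judged that a three-membered ring holding an oxygen-nitrogen bond would be very costly to make from a five-membered ring. It expected the step to be distinctly endothermic. The forecaster concluded that the transition state would be late and would look like the product. The forecaster argued that a shift of N1 across N2 would have poor orbital alignment. It pictured N1 bridging both carbons in a tight, bent arrangement. It expected such a shift to be intrinsically difficult. The amino group on C6 and the methyl group on C4 might help, but neither would lower the barrier dramatically. The forecaster guessed one figure for the barrier and one length for each of the two bonds. It expected C6-N1 to be stretched at the transition state and N1-C4 to be somewhat shorter than C6-N1.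

Now we can open the calculation. One convention comes ahead of any energy: energies are given in electronic energy at ωB97M-V/def2-TZVP//B3LYP-D3(BJ)/def2-SVP in the gas phase, unless something else is named, and a barrier is counted from the minimum at the reactant end of the path. Take the balance of the step: the calculation has a reaction energy of 16.3 kcal/mol in electronic energy between the minima at the two ends of the path at ωB97M-V/def2-TZVP//B3LYP-D3(BJ)/def2-SVP in the gas phase.

Next comes the climb itself. The calculation finds a barrier in electronic energy above the minimum at the reactant end of the path at ωB97M-V/def2-TZVP//B3LYP-D3(BJ)/def2-SVP in the gas phase that comes to 61.9 kcal/mol. The blind forecast of 48.0 kcal/mol for the barrier in electronic energy above the minimum at the reactant end of the path at ωB97M-V/def2-TZVP//B3LYP-D3(BJ)/def2-SVP in the gas phase came out 13.9 kcal/mol too low.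

Let us go to the geometry, beginning with the bond that breaks. The path opens with a C6-N1 distance of 1.50 Å at the reactant end of the path and arrives at a C6-N1 distance of 2.39 Å at the transition state. The forecast of 2.05 Å for C6-N1 came out 0.34 Å too short.

The bond that forms is next. Its end point is an N1-C4 distance of 1.44 Å at the product end of the path. For the transition state itself the optimised structure has an N1-C4 distance of 2.06 Å at the transition state. The forecast of 1.95 Å for N1-C4 came out 0.11 Å too short, which counts as a hit.

Lengths tell us where the atoms stand, and now we ask how far each bond has come. For that question, the charges are IAO charges and the bond orders are of Wiberg's kind, in the IAO basis, at B3LYP-D3(BJ)/def2-SVP. The transition state shows N1-C4 with a bond order of 0.24 at the transition state and C6-N1 with a bond order of 0.28. Around N2 the same structure has C4-N2 with a bond order of 1.49 and C6-N2 with a bond order of 1.30.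

Turn to the charges, comparing the reactant with the transition state atom by atom. The migrating nitrogen begins as N1 with a charge of -0.26 e at the reactant end of the path and arrives as N1 with a charge of -0.52 e at the transition state. The carbon that receives it begins as C4 with a charge of 0.34 e at the reactant end of the path and arrives as C4 with a charge of 0.46 e at the transition state. The carbon that it leaves begins as C6 with a charge of 0.18 e at the reactant end of the path and arrives as C6 with a charge of 0.20 e at the transition state.

Now for the position of the transition state on the path, judged on the bond that forms and the bond that breaks. N1-C4 has made 24% of its change in bond order, and C6-N1 has made 73% of its change in bond order. At the transition state, N1-C4 is less advanced than C6-N1. The path runs in one stage. On average the two forming and breaking bonds stand at 48% of their change in bond order at the transition state. The blind forecast that the transition state would be late does not hold: the transition state is central.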